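The hydrogen member is `[CH:5]1=[CH:6][CH2:2][S:4][CH:7]=[CH:8]1>>[CH:5](/[CH:6]=[CH2:2])=[CH:8]/[CH:7]=[S:4]`, and the tert-butoxy member is `CC(C)(C)O[C:5]1=[CH:6][CH2:2][S:4][CH:7]=[CH:8]1>>CC(C)(C)O/[C:5]([CH:6]=[CH2:2])=[CH:8]/[CH:7]=[S:4]`. As drawn, from left to right, either reaction is a six-electron ring opening of a 2H-thiopyran, in which the bond from sulfur to the saturated ring carbon breaks, to an open-chain thiocarbonyl compound with a cis middle double bond.

The two reactants differ at one position: C5 bears a hydrogen atom in the hydrogen member and a tert-butoxy group, attached through its oxygen atom, in the tert-butoxy member. Each reactant is a six-membered ring of five carbons and one sulfur. In that ring, S4 is bonded to the saturated methylene carbon C2 and to C7, and the double bonds are C6-C5 and C8-C7. In both members S4-C2 breaks, and no new bond forms between atoms. C2-C6 rises to a double bond, as do C5-C8 and S4-C7, while C6-C5 and C8-C7 each drop to a single bond. The changed group stands on neither atom of the breaking bond, nor on an atom next to them: C6 lies between C5 and C2, and C8 and C7 lie between C5 and S4. C5 is, however, an end of two bonds that change, C6-C5 and C5-C8. Each product is an open chain with a terminal methylene carbon, C2, at one end and a thiocarbonyl sulfur, S4, at the other. In the tert-butoxy member the group remains on C5, now part of the middle double bond C5-C8.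

A barrier means, for both members, the height above the reactant at its lowest located minimum; no structure is optimised anew for either level: the geometries are those of B3LYP-D3(BJ)/def2-SVP; two barriers that lie 1.0 kcal/mol or less apart count as too close to call; the numbers compared are electronic energies in the gas phase. At M06-2X/def2-TZVP the calculation gives 30.9 kcal/mol for the hydrogen member and 27.2 kcal/mol for the tert-butoxy member: the two lie 3.7 kcal/mol apart, and the tert-butoxy member has the lower barrier. The barriers at ωB97M-V/def2-TZVP are 31.9 kcal/mol for the hydrogen member and 27.9 kcal/mol for the tert-butoxy member; between the two lies a gap of 4.0 kcal/mol, the tert-butoxy member being the lower. Set against M06-2X/def2-TZVP, ωB97M-V/def2-TZVP moves the hydrogen member's barrier by +1.0 kcal/mol and the tert-butoxy member's by +0.7 kcal/mol; the gap between the two, counted as the tert-butoxy member's barrier less the hydrogen member's, changes from -3.7 kcal/mol to -4.0 kcal/mol, by 0.3 kcal/mol. With 263 pairs of 242 reactions of this class counted, the sizes of the moves have these medians: 1.2 kcal/mol for a barrier, 0.2 kcal/mol for a gap; for eight of ten gaps the move is 0.4 kcal/mol or less; counted over the 154 pairs whose gap is called at M06-2X/def2-TZVP: the same order at ωB97M-V/def2-TZVP in 148, the other order in none, too close to call in 6; this pair is among those counted. Where a further pair of the class comes in, the gap at ωB97M-V/def2-TZVP is estimated as the gap at M06-2X/def2-TZVP, plus or minus 0.4 kcal/mol in eight cases of ten; a barrier by itself moves by 1.2 kcal/mol in the median, at least twice as far as a gap (0.2 kcal/mol); the 0.4 kcal/mol comes from the spread of the gaps' moves and holds nothing of the error of either level. Here the gap moves by 0.3 kcal/mol and so lies within the 0.4 kcal/mol that eight of ten keep; and the order stands: the lower barrier is the tert-butoxy member's at M06-2X/def2-TZVP and at ωB97M-V/def2-TZVP.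

How often such an estimate holds was counted on some computed cases of the class; for further cases it may hold less often.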